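In `Fc1c(F)c(F)c([N:9]=[N+:1]=[N-:4])c(F)c1F.CO/[CH:7]=[CH:8]/C#N>>CO[C@H:7]1[N:9](c2c(F)c(F)c(F)c(F)c2F)[N:1]=[N:4][C@@H:8]1C#N`, the azide nitrogen N9 carries a pentafluorophenyl ring, and the azide chain runs on through N1, which bears the formal positive charge, to N4, which bears the formal negative charge. The alkene has a methoxy group on C7 and a cyano group on C8, and each of these two carbons also carries one hydrogen. The step drawn here, read from left to right, is a 1,3-dipolar cycloaddition of an azide to an alkene. Two bonds form, N9-C7 and N4-C8. The drawn product is a ring of five atoms, with the methoxy group on C7, next to the aryl-bearing N9, and the cyano group on C8, next to N4. C7-C8 drops to a single bond. N9-N1 drops to a single bond as well. At the saddle point, the reacting atoms form a ring of five atoms.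

The saddle point and the minima on both sides were optimised at B3LYP-D3(BJ)/def2-SVP in the gas phase, and every other level named here is a single point on those geometries. How high is the barrier at the geometry's own level? What does each further level give on these structures, and how far does each stand from the first number?

Unless something else is named, barriers are counted from the separated molecules and given in electronic energy, in the gas phase, at B3LYP-D3(BJ)/def2-SVP. The optimised saddle point has a barrier of 13.5 kcal/mol at B3LYP-D3(BJ)/def2-SVP in the gas phase, in electronic energy, above the separated molecules. The first single point comes to a barrier of 20.5 kcal/mol at B3LYP/6-31G(d)//B3LYP-D3(BJ)/def2-SVP in the gas phase, in electronic energy, above the separated molecules. Keeping that basis set, the next single point comes to a barrier of 11.9 kcal/mol at B3LYP-D3(BJ)/6-31G(d)//B3LYP-D3(BJ)/def2-SVP in the gas phase, in electronic energy, above the separated molecules. A third single point, with another functional and another basis set, gives a barrier of 18.4 kcal/mol at M06-2X/6-311+G(d,p)//B3LYP-D3(BJ)/def2-SVP in the gas phase, in electronic energy, above the separated molecules. The fourth gives a barrier of 17.6 kcal/mol at PBE0-D3(BJ)/def2-TZVP//B3LYP-D3(BJ)/def2-SVP in the gas phase, in electronic energy, above the separated molecules. The fifth, sharing its basis set with the fourth, gives a barrier of 22.3 kcal/mol at ωB97X-D/def2-TZVP//B3LYP-D3(BJ)/def2-SVP in the gas phase, in electronic energy, above the separated molecules.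

Now the reaction energies, taken in the same order. The optimised minima have a reaction energy of -17.6 kcal/mol at B3LYP-D3(BJ)/def2-SVP in the gas phase, in electronic energy, between the separate, relaxed molecules of the two sides. The first single point gives a reaction energy of -11.6 kcal/mol at B3LYP/6-31G(d)//B3LYP-D3(BJ)/def2-SVP in the gas phase, in electronic energy, between the separate, relaxed molecules of the two sides. The second gives a reaction energy of -20.0 kcal/mol at B3LYP-D3(BJ)/6-31G(d)//B3LYP-D3(BJ)/def2-SVP in the gas phase, in electronic energy, between the separate, relaxed molecules of the two sides. The third gives a reaction energy of -22.3 kcal/mol at M06-2X/6-311+G(d,p)//B3LYP-D3(BJ)/def2-SVP in the gas phase, in electronic energy, between the separate, relaxed molecules of the two sides. The fourth gives a reaction energy of -19.2 kcal/mol at PBE0-D3(BJ)/def2-TZVP//B3LYP-D3(BJ)/def2-SVP in the gas phase, in electronic energy, between the separate, relaxed molecules of the two sides. The fifth gives a reaction energy of -17.8 kcal/mol at ωB97X-D/def2-TZVP//B3LYP-D3(BJ)/def2-SVP in the gas phase, in electronic energy, between the separate, relaxed molecules of the two sides.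

What remains is the distance of each barrier from the one at the geometry's own level, again in the same order. For the first single point, set against B3LYP-D3(BJ)/def2-SVP, B3LYP/6-31G(d)//B3LYP-D3(BJ)/def2-SVP raises the barrier, counted from the separated molecules, by 7.0 kcal/mol; both barriers are in electronic energy in the gas phase. For the second, set against B3LYP-D3(BJ)/def2-SVP, B3LYP-D3(BJ)/6-31G(d)//B3LYP-D3(BJ)/def2-SVP lowers the barrier, counted from the separated molecules, by 1.6 kcal/mol; both barriers are in electronic energy in the gas phase. For the third, set against B3LYP-D3(BJ)/def2-SVP, M06-2X/6-311+G(d,p)//B3LYP-D3(BJ)/def2-SVP raises the barrier, counted from the separated molecules, by 4.9 kcal/mol; both barriers are in electronic energy in the gas phase. For the fourth, set against B3LYP-D3(BJ)/def2-SVP, PBE0-D3(BJ)/def2-TZVP//B3LYP-D3(BJ)/def2-SVP raises the barrier, counted from the separated molecules, by 4.1 kcal/mol; both barriers are in electronic energy in the gas phase. For the fifth, set against B3LYP-D3(BJ)/def2-SVP, ωB97X-D/def2-TZVP//B3LYP-D3(BJ)/def2-SVP raises the barrier, counted from the separated molecules, by 8.8 kcal/mol; both barriers are in electronic energy in the gas phase.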